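The question is how high the barrier of the step `C1CC[S:6]C1.C1CC[CH:9]([F:5])C1>>C1CC[S+:6]([CH:9]2CCCC2)C1.[F-:5]` lies and what its transition state looks like.

On the structures alone the forecaster thought that fluoride would be a poor leaving group because the carbon-fluorine bond should be short and strong. As drawn, from left to right, this step is a bimolecular alkylation of a sulfide by an alkyl halide to a sulfonium salt. Partner A is `C1CC[S:6]C1`, which bears S6, and partner B is `[F:5][CH:9]1CCCC1`, which bears F5 and C9. The drawing can be read directly. S6 is bonded to two carbons of a five-membered ring that holds four carbons and the sulfur. C9 is a member of a five-membered ring of carbons, and it carries F5, one hydrogen and two ring neighbours. In this one step S6-C9 forms and C9-F5 breaks, and two neutral partners end as a sulfonium cation and a fluoride anion.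

The forecaster reasoned that the poor leaving group would add a penalty to the barrier. It reasoned that the secondary ring carbon should add more. The forecaster assumed that the puckered ring would let this carbon flatten at the transition state for little extra cost. The forecaster judged that a neutral sulfur attacking such a carbon should still be a demanding step. It argued that the step should be uphill because charge would be created from neutral partners. The forecaster expected a late transition state because the leaving group would be poor and the charge separation should cost energy. The forecaster pictured the carbon-fluorine bond stretched well beyond its normal length at that point. The sulfur-carbon bond should be approaching its value in the sulfonium, yet it should still stay clearly longer than that value.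

From here on the calculation speaks, and what follows is electronic energy at B3LYP-D3(BJ)/ma-def2-SVP (with p functions on hydrogen) in a conductor-like polarizable continuum model of acetonitrile wherever nothing else is named, with each barrier counted from the complex of the two partners; the geometries were optimised in that medium too. The frontier orbitals of the two partners are the first thing to look at. On one side the calculation has the HOMO of partner A at -6.2 eV and the LUMO of partner A at 0.3 eV. Beside them stand the HOMO of partner B at -8.6 eV and the LUMO of partner B at 0.4 eV. The gap from the HOMO of partner A to the LUMO of partner B, 6.6 eV, is smaller than the gap from the HOMO of partner B to the LUMO of partner A, 8.9 eV.

How high does the climb go? The balance of the whole step is an 11.0 kcal/mol reaction energy in electronic energy between the minima at the two ends of the path at B3LYP-D3(BJ)/ma-def2-SVP (with p functions on hydrogen) in a conductor-like polarizable continuum model of acetonitrile. For the climb itself the calculation gives a 30.5 kcal/mol barrier in electronic energy above the complex of the two partners at B3LYP-D3(BJ)/ma-def2-SVP (with p functions on hydrogen) in a conductor-like polarizable continuum model of acetonitrile. The blind forecast of 33.0 kcal/mol for the barrier in electronic energy above the complex of the two partners at B3LYP-D3(BJ)/ma-def2-SVP (with p functions on hydrogen) in a conductor-like polarizable continuum model of acetonitrile came out 2.5 kcal/mol too high.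

What do the two changing bonds look like at the top of that climb? The bond to fluorine comes first, and the path opens with C9-F5 at 1.43 Å at the reactant end of the path. The optimised structure of the transition state has C9-F5 at 2.18 Å at the transition state. The forecast of 1.95 Å for C9-F5 came out 0.23 Å too short. The bond to sulfur is best read from its finished form, which is S6-C9 at 1.85 Å at the product end of the path. In the transition state the same bond stands as S6-C9 at 2.48 Å at the transition state. The forecast of 2.35 Å for S6-C9 came out 0.13 Å too short, which counts as a hit.

Lengths are one measure, and two others come next: by bond order is meant the Wiberg bond order in the IAO basis, by charge the IAO charge. The charges start with the atom that leaves, where the path runs from F5 with a charge of -0.39 e at the reactant end of the path to F5 with a charge of -0.82 e at the transition state. On the attacking side it runs from S6 with a charge of -0.03 e at the reactant end of the path to S6 with a charge of 0.22 e at the transition state. The carbon under attack goes from C9 with a charge of 0.19 e at the reactant end of the path to C9 with a charge of 0.11 e at the transition state.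

How far has each bond come? The transition state carries a bond order of 0.42 for S6-C9 and a bond order of 0.23 for C9-F5. Set against the two ends of the path, S6-C9 has made 45% of its change in bond order, while C9-F5 has made 76% of its change in bond order. At the transition state, S6-C9 is less advanced than C9-F5, and the calculation assigns the pair a synchronicity of 0.74 at the transition state. On the shape of the path, along the path the bonds change in one stage. On average the two forming and breaking bonds stand at 60% of their change in bond order at the transition state.

That leaves the place of the transition state on the path. The blind forecast that the transition state would be late holds: the transition state is late. B3LYP-D3(BJ)/ma-def2-SVP puts this step's barrier too low: on the same geometries ωB97M-V/def2-TZVP gives 39.0 kcal/mol. ωB97M-V/def2-TZVP also gives this step a reaction energy of +17.3 kcal/mol, though it may overshoot there.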